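How high is the barrier of this step, and how far does that figure depend on the kind of calculation behind it? Begin with the groups on the reacting atoms in the reaction as drawn: `O=[N+]([O-])c1ccc(-[n:9]2[c:1](=O)[o:7][c:3](-c3ccccc3)[n:6]2)cc1>>O=[C:1]=[O:7].O=[N+]([O-])c1ccc([N-:9][N+:6]#[C:3]c2ccccc2)cc1`. The step drawn here, read from left to right, is a loss of carbon dioxide from a 1,3,4-oxadiazol-2(3H)-one to a nitrile imine.

The reactant is built around a five-membered ring; reading round it gives N9, C1, O7, C3, N6 and then N9 again. N9 carries a phenyl ring with a nitro group at its para position. C3 carries a phenyl ring with no substituent. C1 stands between N9 and O7 and bears a carbonyl oxygen outside the ring. N6 carries no substituent at all: its only neighbours are N9 and C3, and its link to C3 is drawn as a double bond.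

Now take the changes one at a time. Two ring bonds break, C3-O7 and N9-C1. These are the two bonds that tie the unit of C1, O7 and the carbonyl oxygen to the rest of the ring, so cutting both opens the ring and frees that unit as a separate molecule. C1-O7 rises to a double bond in it, and C1 then bears two double bonds to oxygen and nothing else. The other product is an open chain. What is new in it is a triple bond between C3 and N6, a formal positive charge on N6 and a formal negative charge on N9. The nitro group and both aromatic rings appear unchanged on the two sides of the arrow.

Electronic energies in the gas phase, barriers from the reactant at its lowest located minimum; both levels on geometries from B3LYP-D3(BJ)/def2-SVP. From B3LYP-D3(BJ)/def2-SVP to B3LYP-D3(BJ)/def2-TZVP this step's barrier goes from 52.3 kcal/mol to 49.1 kcal/mol: by -3.2 kcal/mol. Its class, 35 steps computed alike, has a median of -2.8 kcal/mol for that change, with eight of ten from -3.3 kcal/mol to -2.5 kcal/mol: this step lies inside that span. The barrier at B3LYP-D3(BJ)/def2-SVP with the class's median added came within 0.5 kcal/mol of the barrier at B3LYP-D3(BJ)/def2-TZVP in eight of ten or more of these steps: allow for as much on a next step of the class. Held against this step: the sum, 49.5 kcal/mol, lies 0.4 kcal/mol from the barrier at B3LYP-D3(BJ)/def2-TZVP, 49.1 kcal/mol: inside the allowance. This step's barrier is better taken from ωB97M-V/def2-TZVP, which on the same geometries gives 58.8 kcal/mol.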